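Study notes for later, one step only. Start at the reactant end of the path, before any bond has started to change: `C/[CH:6]=[N+:9](/C)[O-:8].C[C:1](C)=[S:4]>>C[C@@H:6]1[N:9](C)[O:8][C:1](C)(C)[S:4]1`. As drawn, from left to right, this step is a 1,3-dipolar cycloaddition of a nitrone to a thiocarbonyl group.

The nitrone is `C/[CH:6]=[N+:9](/C)[O-:8]`. Read it atom by atom. C6 is the carbon of the double bond to nitrogen, and it carries one methyl group and one hydrogen. N9 carries a methyl group of its own and the formal positive charge. Its remaining neighbour is O8, which bears the formal negative charge and has nothing else attached. The thiocarbonyl compound is `C[C:1](C)=[S:4]`. C1 carries two methyl groups and no hydrogen, and S4 is bound to C1 alone. That is everything at the reacting atoms: four methyl groups in all, one on C6, one on N9 and two on C1, plus the single hydrogen on C6.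

Now the bookkeeping. The nitrone uses its two ends, C6 and O8, and the thiocarbonyl group uses both of its atoms. Mind the pairing, which is easy to write backwards: the carbon of the nitrone goes to sulfur, and the oxygen of the nitrone goes to the thiocarbonyl carbon. C6-S4 forms. O8-C1 forms. C6-N9 drops to a single bond. S4-C1 drops to a single bond. The bond between nitrogen and oxygen stays in place, and no atom leaves either molecule.

The product is `C[C@@H:6]1[N:9](C)[O:8][C:1](C)(C)[S:4]1`. Walk round it from C6: N9, O8, C1, S4, and back to C6. This is a saturated five-membered ring holding two carbons, one nitrogen, one oxygen and one sulfur. N9 and O8 carry no formal charge in it. C6 now has four different neighbours, namely S4, N9, a methyl group and the hydrogen, and it is drawn with one configuration. C1 has O8, S4 and its two methyl groups. N9 keeps its methyl group.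

Counted from the complex of the two partners, the energies are electronic, at B3LYP-D3(BJ)/def2-SVP in the gas phase; how far a bond has come is measured by the share made of its change in Wiberg bond order from end to end of the path. This step's barrier is 5.8 kcal/mol and its reaction energy -14.2 kcal/mol. The saddle point in numbers: C6-S4 2.57 Å (bond order 0.29) and O8-C1 2.00 Å (bond order 0.39). There the two forming bonds have come 36% of their way on the mean; in its class, 32 steps computed alike, the median is 34% and eight of ten lie between 28% and 39%: this step lies inside that span. Halved at the median of their reaction energies, -15.2 kcal/mol, these steps show a median of 32% at the saddle points of the more downhill half and of 37% in the other half: in this class the bonds have come less far at the saddle points of the more downhill steps; this step is of the less downhill half. Beside two other classes computed alike, from the most downhill on, each with its median reaction energy and the median of how far the bonds have come at its saddle points: a Curtius rearrangement, 222 steps: -47.6 kcal/mol, 34%; this step's class, 32 steps: -15.2 kcal/mol, 34%; a 1,5-shift of an acyl group between the two oxygens of an enol ester of a 1,3-dicarbonyl compound, 183 steps: +0.3 kcal/mol, 50%. Eight of ten or more of the steps of this step's class keep within 6 points of its median; allow for as much on a next step of the class; less far the more downhill that next step is. At the more reliable ωB97M-V/def2-TZVP the median reaction energy for the Curtius rearrangement would be about -56 kcal/mol in place of -47.6 kcal/mol.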